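What the forecaster could see were the two drawn reactants, the drawn product, the list of bonds that change, and the method to be used; what stayed hidden was every number of the calculation. The reaction is `C[Si](C)(C)[N:7]=[N+:3]=[N-:9].C[C:2](C)=[CH2:4]>>C[Si](C)(C)[N:7]1[N:3]=[N:9][CH2:4][C:2]1(C)C`. In the naming used below, partner A is `C[Si](C)(C)[N:7]=[N+:3]=[N-:9]`, which bears N3, N7 and N9, and partner B is `[CH2:4]=[C:2](C)C`, which bears C2 and C4. As drawn, N7 carries the trimethylsilyl group and N9 is the free end of the chain of three nitrogens. C2 carries two methyl groups and C4 is the methylene end of the double bond. The new bonds N7-C2 and N9-C4 form, and the product holds a ring of five atoms.

The forecaster reasoned that the occupied orbital of the alkene would weigh on the methylene carbon. It reasoned that the empty orbital of the nitrogen chain would weigh on its free end, so that the contact between these two atoms should be the stronger one and the closer one at the saddle point. The other contact was expected to be the longer of the two, since the forecaster thought the groups around both of its atoms would stand in the way and that the orbitals would help it less. For the barrier, the forecaster argued that an alkene of this plain kind should react reluctantly, and that counting from the complex would add something on top. On the position of the saddle point, the forecaster judged that both new bonds would still be long against their final values while the nitrogen chain would already have begun to bend, and the guess was a central transition state.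

The geometry comes before the energies. The optimised saddle point, where the reacting atoms form a ring of five, has N7-C2 at 2.17 Å at the transition state, against N7-C2 at 1.49 Å at the product end of the path. For this distance, the blind forecast of 2.30 Å for N7-C2 at the transition state is 0.13 Å longer than the calculated value and counts as a hit. The second contact appears as N9-C4 at 2.07 Å, and the finished bond as N9-C4 at 1.47 Å at the product end of the path. The blind forecast of 2.10 Å for N9-C4 at the transition state is 0.03 Å longer than the calculated value and counts as a hit.

A convention is needed for the energies: unless something else is named, an energy here is an electronic energy at ωB97M-V/def2-TZVP on geometries from B3LYP-D3(BJ)/def2-SVP in the gas phase, and a barrier is counted from the complex of the two partners. Counted from the free molecules, the calculation gives a barrier in electronic energy above the separated molecules at B3LYP-D3(BJ)/def2-SVP in the gas phase that comes to 18.0 kcal/mol. The climb of interest here is a barrier in electronic energy above the complex of the two partners at ωB97M-V/def2-TZVP//B3LYP-D3(BJ)/def2-SVP in the gas phase that comes to 28.5 kcal/mol. On the height of that climb, the blind forecast of 28.0 kcal/mol for the barrier in electronic energy above the complex of the two partners at ωB97M-V/def2-TZVP//B3LYP-D3(BJ)/def2-SVP in the gas phase lies 0.5 kcal/mol under the calculated value and counts as a hit.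

There remains the question of where on the path the saddle point lies. One definition is required: by bond order is meant the Wiberg bond order in the IAO basis, by charge the IAO charge, at B3LYP-D3(BJ)/def2-SVP. In these terms, N7-C2 stands at 34% of its change in bond order at the transition state, and N9-C4 stands at 41% of its change in bond order. Over both contacts, the two forming bonds have made 38% of their change in bond order on average. As to position, the blind forecast that the transition state would be central does not hold: the saddle point is early.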